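The forecaster could see the structures and the bonds that change, along with the level and the medium, and it saw no number of the calculation: no energy, no length, no bond order. The step as drawn is `CC(C)Oc1ccc(-[c:3]2[n:6][s:4][c:5](=O)[o:8]2)s1>>CC(C)Oc1ccc([C:3]#[N+:6][S-:4])s1.O=[C:5]=[O:8]`. As drawn, from left to right, this step is a loss of carbon dioxide from a 1,3,4-oxathiazol-2-one to a nitrile sulfide.

The ring on the left has five atoms: C3, N6, S4, C5 and O8. C5 carries a carbonyl oxygen, and C3 carries the other ring, a thiophene with an isopropoxy group. C3-O8 and S4-C5 break, and C5 and O8 leave as carbon dioxide. What does that drawing leave open? How long the two breaking bonds are at the saddle point, where that saddle point sits along the path, and how high it lies.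

The forecaster reasoned that S4-C5 was long and weak and would be the natural place for the fragmentation to begin. It reasoned that C3-O8 was short and partly conjugated, so it should stretch only modestly. S4-C5 should then stand well beyond a normal bonding distance. The barrier should reflect the cost of turning the ring into a high-energy dipole. The forecaster reasoned that the ring would open only under strong heating, and it judged the height of the barrier from that. It also reasoned that stable carbon dioxide would offset the unstable dipole, so the transition state should sit roughly midway.

Any stretching needs a starting point, so what are the distances in the ring? The calculation has a C3-O8 distance of 1.37 Å at the reactant end of the path and an S4-C5 distance of 1.79 Å. Is there a saddle point between the ring and the fragments? The search ends at one with a single imaginary frequency of 393i cm-1. How far has C3-O8 stretched there? The optimised structure has a C3-O8 distance of 2.05 Å at the transition state; the forecast of 1.85 Å for C3-O8 came out 0.20 Å too short. And the other breaking bond? The same structure shows an S4-C5 distance of 2.12 Å; the forecast of 2.45 Å for S4-C5 came out 0.33 Å too long.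

A distance alone leaves open how much bonding remains, and that needs its own measure. Here bond orders are Wiberg bond orders in the IAO basis and charges are IAO charges, at B3LYP-D3(BJ)/def2-SVP. The saddle point carries a C3-O8 bond order of 0.27 at the transition state and an S4-C5 bond order of 0.58. What of C3-N6 and C5-O8 at that point? They stand at a C3-N6 bond order of 2.15 and a C5-O8 bond order of 1.52. Where does the charge go? On the sulfur, the calculation sets 0.34 e on S4 at the reactant end of the path beside 0.13 e on S4 at the transition state. On the ring oxygen, it sets -0.30 e on O8 at the reactant end of the path beside -0.45 e on O8 at the transition state.

Which bond carries the motion across the saddle point? Of the stretching of the two breaking bonds in the imaginary mode, C3-O8 makes up 66%. How far along is each breaking bond, measured against its whole change? C3-O8 has made 74% of its change in bond order at the transition state, and S4-C5 has made 44% of its change in bond order. At the transition state, C3-O8 is further along than S4-C5. The forecaster's guess that S4-C5 would lead the fragmentation does not hold. Do the bonds change in stages? Along the path the bonds change in one stage. Where, then, does the saddle point sit? On average the two breaking bonds stand at 59% of their change in bond order at the transition state, and the blind forecast that the transition state would be central holds: the transition state is central.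

That leaves the energies, and they need a convention: barriers are counted from the minimum at the reactant end of the path; unless something else is named they are given in electronic energy, in the gas phase, at ωB97X-D/def2-TZVP//B3LYP-D3(BJ)/def2-SVP. What does the whole step cost? The two ends of the path differ by a reaction energy in electronic energy between the minima at the two ends of the path at ωB97X-D/def2-TZVP//B3LYP-D3(BJ)/def2-SVP in the gas phase that comes to 13.9 kcal/mol. How much does a surrounding continuum move the climb? Going from the gas phase to a conductor-like polarizable continuum model of acetonitrile at B3LYP-D3(BJ)/def2-SVP, in electronic energy, lowers the barrier, counted from the reactant at its lowest located minimum, by 3.1 kcal/mol. For the other medium, going from the gas phase to a conductor-like polarizable continuum model of toluene at B3LYP-D3(BJ)/def2-SVP, in electronic energy, lowers the barrier, counted from the reactant at its lowest located minimum, by 1.6 kcal/mol. And how high is the climb under each method? On the geometries optimised at B3LYP-D3(BJ)/def2-SVP, the saddle point's and those of the minima on both sides, the barrier in electronic energy above the minimum at the reactant end of the path in the gas phase comes to 33.1 kcal/mol at B3LYP-D3(BJ)/def2-SVP, 33.3 kcal/mol at B3LYP/6-31G(d), 33.2 kcal/mol at B3LYP-D3(BJ)/6-31G(d), 39.1 kcal/mol at PBE0-D3(BJ)/def2-SVP and 39.3 kcal/mol at ωB97X-D/def2-TZVP. The blind forecast of 32.0 kcal/mol for the barrier in electronic energy above the minimum at the reactant end of the path at ωB97X-D/def2-TZVP//B3LYP-D3(BJ)/def2-SVP in the gas phase came out 7.3 kcal/mol too low.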